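A cyano group and an amino group sit on the carbonyl carbon of cyanoformamide, the one reactant in `N#[C:4][C:9](=[O:6])[NH2:8]>>[O+:6]#[C-:9].N#[C:4][NH2:8]`. Sorted by what happens to the bonds, this step stands with steps that start from one molecule, from a public data set, recomputed at one level, in which likewise a carbon-nitrogen bond forms, a carbon-carbon bond breaks, a carbon-nitrogen bond breaks and a carbon-oxygen double bond becomes a triple bond. Membership goes by the changing bonds and by which of them share an atom, not by what else the molecule bears; the largest member has 10 non-hydrogen atoms. Cyanoformamide has five non-hydrogen atoms. Its carbonyl carbon C9 is bonded to C4 of the cyano group, to N8 of the amino group and doubly to O6, and it bears no hydrogen. C4 is triply bonded to the cyano nitrogen, and N8 bears two hydrogens. O6 has C9 as its one neighbour. In the step, C9-C4 breaks and C9-N8 breaks, while N8-C4 forms. C9-O6 rises to a triple bond. At the saddle point, three of the four labelled atoms form a ring, and the fourth lies outside it. The step gives two molecules. One is cyanamide, in which the new N8-C4 bond joins the amino group to the cyano carbon. The other is carbon monoxide, in which C9 bears O6 alone, drawn with a negative formal charge on C9 and a positive formal charge on O6. Both barriers count from the minimum at the reactant end of the path, at B3LYP-D3(BJ)/def2-SVP in the gas phase, with geometries and harmonic frequencies of that level; in this class one molecule passes through the saddle point. The energy that vibrations keep at absolute zero, the zero-point energy, differs between starting point and saddle point: that difference is added to the electronic barrier. This step's barrier is 83.5 kcal/mol in electronic energy and 80.5 kcal/mol with zero-point energy: a correction of -3.0 kcal/mol. -3.0 kcal/mol is the median correction over 61 of the class's steps, and -3.6 kcal/mol to -2.3 kcal/mol holds four in five of them; the step told here lies inside that range. For a further step of the class: its electronic barrier less 3.0 kcal/mol, margin 0.7 kcal/mol: enough in at least four of five counted steps. Checked on this step itself: 80.5 kcal/mol from the rule, 80.5 kcal/mol from the calculation, a distance of 0.0 kcal/mol, inside the margin.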